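In `CC(=O)Oc1ccc(-[c:3]2[n:2][n:4][n:1](C)[n:6]2)cc1>>CC(=O)Oc1ccc([C:3]#[N+:6][N-:1]C)cc1.[N:2]#[N:4]`, the bonds to break are C3-N2 and N1-N4, while N2 and N4 end up joined by a triple bond on the right, and a second triple bond is drawn between C3 and N6. The step drawn here, read from left to right, is a loss of dinitrogen from a 2,5-disubstituted tetrazole to a nitrile imine.

Take the left-hand structure the way a synthetic chemist draws it. The tetrazole is a five-membered ring of one carbon and four nitrogens. Walking round it from the carbon, the atoms run C3, N2, N4, N1, N6 and back to C3. Cutting that ring in two places splits it into two parts. One part is the pair N2 and N4, neighbours in the ring, which leave as dinitrogen. The other part is the chain C3, N6, N1, which keeps both of the molecule's substituents.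

No bond forms here between atoms that were apart on the left: each pair joined on the right is already joined in the ring. C3-N6 and N4-N2 are both ring bonds on the left, and each is drawn as a triple bond on the right.

Now the groups at the reacting atoms. C3 carries a benzene ring directly. At the para position of that benzene ring stands an oxygen, and this oxygen belongs to an acetate ester, whose carbonyl carbon bears a methyl group. The ester group is drawn the same on both sides of the arrow. N1 carries a methyl group. N2, N4 and N6 carry no substituent at all.

N2 stands next to C3, and N4 stands next to N1, while N6 lies between C3 and N1. Each breaking bond therefore runs from a substituted ring atom to a bare nitrogen: C3-N2 from the carbon with the benzene ring, N1-N4 from the nitrogen with the methyl group.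

On the right, the chain is drawn with a formal plus charge on N6 and a formal minus charge on N1, with the methyl group on N1 and the benzene ring on C3. The dinitrogen carries no group and no formal charge.

How far a bond has come means the share that it has made of its change in Wiberg bond order between the path's two ends; energies are electronic, at B3LYP-D3(BJ)/def2-SVP, in the gas phase, counted from the minimum at the reactant end of the path. The step has a barrier of 44.2 kcal/mol and a reaction energy of +25.2 kcal/mol. At the saddle point C3-N2 measures 1.83 Å (bond order 0.50) and N1-N4 measures 2.14 Å (bond order 0.34). 69%: so far, on the mean, the two breaking bonds have come at the saddle point; over 215 steps of the class, computed alike, the median is 68%, and the middle eight tenths run from 67% to 70%: this step lies at the upper edge of that span, within a point of its end. Halved at the median of their reaction energies, +18.9 kcal/mol, these steps show a median of 68% at the saddle points of the less uphill half and of 68% in the other half: within a point of each other: in this class the two halves do not part; this step is of the more uphill half. Its class beside two others computed alike, in the order of their median reaction energies; each gives that median and the median of how far the bonds have come at the saddle points: a retro-Diels-Alder loss of dinitrogen from the bicyclic adduct of an azine and an alkene, 208 steps: -35.3 kcal/mol, 39%; a [2+2] cycloaddition of two ketenes to a cyclobutane-1,3-dione, 68 steps: -27.8 kcal/mol, 39%; this step's class, 215 steps: +18.9 kcal/mol, 68%. A next step of this step's class has 2 points to allow for around the class's median: eight of ten or more of its steps keep within that.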